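Look at the reactant with me, `[H]/N=[C:8](/[C:9](N)=[N:7]/C)[CH2:3]C`, and read it as drawn. C8 is an imine carbon: it carries a double bond to a nitrogen that bears one hydrogen, a single bond to C9, and the methylene C3 of an ethyl group. C9, next door, holds an amino group and a double bond to N7, and N7 carries a methyl group. Now the product, `C[N:7]([C:9](N)=[C:8]=N)[CH2:3]C`. Where has the ethyl group gone? It sits on N7. So C3-C8 breaks and C3-N7 forms, and the ethyl group has moved across C9 from carbon to nitrogen. In the drawing C9-N7 drops to a single bond and C9-C8 rises to a double bond, which leaves C8 with two double bonds, one on each side.

Which atoms take part at the saddle point? C3, C8, C9 and N7, and there the reacting atoms form a ring of four atoms. The saddle point and the minima on both sides of it were optimised at B3LYP-D3(BJ)/def2-SVP, and you will meet every other level as a single point on those structures.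

You have two questions to carry along. How high is the barrier for this shift of an ethyl group? And by how much does that number differ when another level is applied to the same structures?

Before any energy you need the convention: what follows is electronic energy at B3LYP-D3(BJ)/def2-SVP in the gas phase wherever nothing else is named, with each barrier counted from the minimum at the reactant end of the path.

Now to the barrier, level by level: keeping the structures of the saddle point and of the minima on both sides as B3LYP-D3(BJ)/def2-SVP gave them, the barrier in electronic energy above the minimum at the reactant end of the path in the gas phase is 93.1 kcal/mol at B3LYP-D3(BJ)/def2-SVP, 93.0 kcal/mol at B3LYP/def2-SVP, 99.6 kcal/mol at M06-2X/def2-TZVP and 98.6 kcal/mol at ωB97M-V/def2-TZVP.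

What about the energy of the product end? At the geometry's own level you find a 38.7 kcal/mol reaction energy in electronic energy between the minima at the two ends of the path at B3LYP-D3(BJ)/def2-SVP in the gas phase. Next comes a 38.9 kcal/mol reaction energy in electronic energy between the minima at the two ends of the path at B3LYP/def2-SVP//B3LYP-D3(BJ)/def2-SVP in the gas phase. After that you have a 38.7 kcal/mol reaction energy in electronic energy between the minima at the two ends of the path at M06-2X/def2-TZVP//B3LYP-D3(BJ)/def2-SVP in the gas phase. The last entry is a 40.3 kcal/mol reaction energy in electronic energy between the minima at the two ends of the path at ωB97M-V/def2-TZVP//B3LYP-D3(BJ)/def2-SVP in the gas phase.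

Now the shifts of the barrier, in the same order. What does the dispersion term do? Here, at B3LYP-D3(BJ)/def2-SVP, in electronic energy, the D3(BJ) dispersion term moves the barrier, counted from the minimum at the reactant end of the path, by 0.0 kcal/mol, which counts as about the same. Turning to the next level, set against B3LYP-D3(BJ)/def2-SVP, M06-2X/def2-TZVP//B3LYP-D3(BJ)/def2-SVP raises the barrier, counted from the minimum at the reactant end of the path, by 6.6 kcal/mol, both in electronic energy in the gas phase. And finally, set against B3LYP-D3(BJ)/def2-SVP, ωB97M-V/def2-TZVP//B3LYP-D3(BJ)/def2-SVP raises the barrier, counted from the minimum at the reactant end of the path, by 5.6 kcal/mol, both in electronic energy in the gas phase.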